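Student: The spiro oxetane `C1CC12COC2` has two channels from the same ring methylene group; which bonds change in each, and how do the two saddle points differ?

Tutor: Begin with the bonds. In channel 1, written `C1C[C:10]12C[O:2][CH2:7]2>>C1C[CH:10]1C[O+:2]=[CH-:7]`, C10-H7 forms, C7-H7 breaks and C10-C7 breaks. C7 is the ring carbon next to O2, and C10 is the spiro carbon shared by the two rings of the reactant. In the product `[CH-:7]=[O+:2]C[CH:10]1CC1` the four-membered ring is open, the former H7 stands on C10, and C7 keeps one hydrogen and its bond to O2, drawn with formal charges on both atoms. In channel 2, written `C1CC12C[O:2][CH2:1]2>>C1CC12C[O+:2]=[C-:1]2.[H][H]`, H1a-H1b forms, C1-H1a breaks and C1-H1b breaks. Here both rings stay closed. C1 gives up both of its hydrogens, and the product side holds `[C-]1=[O+]CC12CC2` and `[H][H]` in one optimised structure.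

Three questions are open. How long are the changing bonds at each saddle point? How far has each bond come? How high is each barrier?

Take channel 1. H7 sits between two carbons, and these two carbons are themselves the ends of a breaking bond, so the three atoms form a ring at the transition state. The optimised saddle point shows lengths of 1.28 Å for C10-H7 and 1.28 Å for C7-H7 and 2.02 Å for C10-C7 at the transition state of channel 1. On the two bonds to H7: C10-H7 at the transition state of channel 1, 1.28 Å, and C7-H7, 1.28 Å, are about the same. A word on the measure of progress: the bond orders are of Wiberg's kind, in the IAO basis, at B3LYP-D3(BJ)/def2-SVP on the data set's geometries. By that measure C10-H7 stands at 45% of its change in bond order at the transition state of channel 1, C7-H7 stands at 47% of its change in bond order, and C10-C7 stands at 47% of its change in bond order.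

Now channel 2. C1, H1a and H1b form the ring at this transition state. Its geometry has lengths of 0.93 Å for H1a-H1b and 1.25 Å for C1-H1a and 1.72 Å for C1-H1b at the transition state of channel 2. Are the two hydrogens held alike by C1? In the calculation, C1-H1a at the transition state of channel 2, 1.25 Å, is shorter than C1-H1b, 1.72 Å. On the shares of change: H1a-H1b stands at 37% of its change in bond order at the transition state of channel 2, C1-H1a stands at 40% of its change in bond order, and C1-H1b stands at 47% of its change in bond order. For the bond to H1a and the new bond between the hydrogens, at the transition state of channel 2, C1-H1a and H1a-H1b are about equally far along.

Where does each saddle point stand between its two sides? The computed answer is that the transition state is central in both channels.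

Now the energies, and a convention for them: what follows is electronic energy at ωB97X-D3/def2-TZVP in the gas phase wherever nothing else is named, with each barrier counted from the reactant as the data set optimised it. The energies at ωB97X-D3/def2-TZVP are those of the data set of Grambow, Pattanaik and Green; the set checked for each saddle point that the motion of the imaginary mode fits the bonds that change and reports no path followed down from any of them; bond orders, charges and any energy named at B3LYP-D3(BJ)/def2-SVP are ours, on the data set's geometries.

What does each product side come to? Both products are drawn with a formally negative carbon beside a formally positive oxygen. The comparison is this: the reaction energy in electronic energy at ωB97X-D3/def2-TZVP in the gas phase (between the two sides as the data set optimised them) on channel 1, 48.4 kcal/mol, is lower than that on channel 2, 70.5 kcal/mol.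

Then the barriers. Set side by side, going from channel 1 to channel 2 raises the barrier in electronic energy at ωB97X-D3/def2-TZVP in the gas phase (above the reactant as the data set optimised it) by 2.2 kcal/mol, from 88.3 kcal/mol to 90.5 kcal/mol.

On the outcome there is one thing to add. No winner is named among these channels: the data set holds further channels from this reactant that are not told here.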